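The bonds to be made in `COc1ccc([C:7](=[O:4])[CH:1]=[C:2]=[O:3])cc1.CO[C:5]#[CH:10]>>COc1ccc(-[c:7]2[o:4][c:5](OC)[cH:10][c:2](=[O:3])[cH:1]2)cc1` are O4-C5 and C2-C10, and no bond has to be broken outright.

As drawn, from left to right, this step is a [4+2] cycloaddition of an alpha-oxoketene with an alkyne to a 4H-pyran-4-one.

The ketene partner `COc1ccc([C:7](=[O:4])[CH:1]=[C:2]=[O:3])cc1` carries a ketone and a ketene in one short chain. C7 holds the ketone oxygen O4 and a para-methoxyphenyl group, and a single bond joins it to C1. C1 bears one hydrogen and is doubly bonded to C2, the ketene carbon, which in turn is doubly bonded to O3. The four atoms O4, C7, C1 and C2 are the four-atom part of the new ring, with O4 at one end of the chain and C2 at the other. O3 stays outside that ring.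

The alkyne `CO[C:5]#[CH:10]` has a carbon-carbon triple bond with two different ends: C5 bears a methoxy group through its oxygen, and C10 bears a hydrogen. These two carbons are the two-atom part of the new ring.

The drawing pairs the ends in one particular way. O4 is bonded to C5, the alkyne carbon with the methoxy group, and C2 is bonded to C10, the alkyne carbon with the hydrogen.

The bonds of the chain and of the alkyne then change their order as drawn. O4-C7 drops to a single bond. C7-C1 rises to a double bond. C1-C2 drops to a single bond. C5-C10 goes from a triple bond to a double bond. The aryl ring with its methoxy group is drawn the same on both sides.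

The product `COc1ccc(-[c:7]2[o:4][c:5](OC)[cH:10][c:2](=[O:3])[cH:1]2)cc1` holds one new six-membered ring. In it O4 links C5 and C7, C7 bears the aryl group, C5 bears the methoxy group, C2 bears the carbonyl oxygen O3, and C1 and C10 bear one hydrogen each.

Counted from the separated molecules; in this class two molecules meet at the saddle point; all at B3LYP-D3(BJ)/def2-SVP, geometries and harmonic frequencies too, as ideal gases at 298.15 K and 1 atm each. A Gibbs free energy of activation adds to the electronic barrier the changes in zero-point energy, thermal enthalpy and, times minus the temperature, entropy. The barrier goes from 3.4 kcal/mol in electronic energy to 16.5 kcal/mol in free energy: by +13.1 kcal/mol. Two molecules become one unit at the saddle point, so free motion turns into vibration: the entropy term alone comes to +12.6 kcal/mol. 239 reactions counted for the class: a median correction of +12.7 kcal/mol, four in five between +11.4 kcal/mol and +13.9 kcal/mol; here it lies inside that range. Among these reactions a correction of +12.7 kcal/mol brought the electronic barrier to the one in free energy, within a margin of 1.3 kcal/mol, in at least four cases in five. Here: 3.4 kcal/mol plus 12.7 kcal/mol makes 16.1 kcal/mol, against 16.5 kcal/mol computed: 0.4 kcal/mol apart, inside the margin.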